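In `C#[C:2][CH2:1][N:7](N)[C:8](N)=O>>N[N:7]=[CH2:1].C#[C:2][C:8](N)=O`, C8-C2 has to be made, and C1-C2 and N7-C8 have to be broken. A carbon-carbon bond forms, a carbon-carbon bond breaks, a carbon-nitrogen bond breaks and a carbon-nitrogen single bond becomes a double bond: this pattern the step shares with the other members of its class, steps that start from one molecule, all from two public data sets, all recomputed alike. For the class it counts which bonds change and which of them share an atom, nothing else in the molecule; no member has more than 10 non-hydrogen atoms. The reactant is an open-chain semicarbazide. Its carbonyl carbon, C8, bears the oxygen and an amino group, and its third bond goes to N7. N7 is the busiest nitrogen in the drawing: besides C8 it carries another amino group and the methylene carbon C1, which makes it a hydrazine nitrogen with a carbon chain on it. C1 links N7 to C2, the inner carbon of a terminal alkyne, and C2 is triply bonded to an unlabelled carbon holding one hydrogen. The four reacting atoms are therefore C1, C2, C8 and N7, and the bonds between them run in a chain from C2 through C1 and N7 to C8. At the saddle point these atoms form a ring of four atoms. One molecule gives two. C1-N7 rises to a double bond in `[CH2:1]=[N:7]N`, the hydrazone of formaldehyde, with C1 as its methylene end and N7 as an imine nitrogen bearing the amino group. The new C8-C2 bond gives `C#[C:2][C:8](N)=O`, propiolamide, where the carbonyl carbon C8 now bears the alkyne carbon C2 in place of N7. Counted from the minimum at the reactant end of the path: electronic energies, gas phase, geometries from B3LYP-D3(BJ)/def2-SVP throughout. +2.6 kcal/mol: by so much this step's barrier moves from B3LYP-D3(BJ)/def2-SVP, 96.7 kcal/mol, to ωB97M-V/def2-TZVP, 99.3 kcal/mol. Its class, 162 steps computed alike, has a median of +2.0 kcal/mol for that change, with eight of ten from -2.4 kcal/mol to +4.5 kcal/mol: this step lies inside that span. Here the allowance outweighs the class's median move, +2.0 kcal/mol; for a next step of this class computed alike, add the class's median to its barrier at B3LYP-D3(BJ)/def2-SVP and allow 4.4 kcal/mol either way for the barrier at ωB97M-V/def2-TZVP: in the class itself that held for eight of ten or more of the steps. Taken as it is, this step's barrier at B3LYP-D3(BJ)/def2-SVP misses the one at ωB97M-V/def2-TZVP by 2.6 kcal/mol; the class's median added gives a sum of 98.7 kcal/mol, 0.6 kcal/mol away: within the allowance. This step is itself among the 162 steps counted.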